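`COC(=O)[C:6](C#N)=[N+:3]=[N-:8].C/[CH:1]=[CH:7]/C#N`

Take the ring of five reacting atoms at the saddle point, C6, N3, N8, C7 and C1, and look at where they come from: `COC(=O)[C:6](C#N)=[N+:3]=[N-:8].C/[CH:1]=[CH:7]/C#N>>COC(=O)[C@:6]1(C#N)[N:3]=[N:8][C@@H:7](C#N)[C@@H:1]1C`. On the left stands a diazo compound. C6 carries an ester group and a cyano group and is double-bonded to N3, which bears a formal plus charge. N3 is double-bonded to N8, the terminal nitrogen, which bears a formal minus charge. The partner is a small alkene: C1 carries a methyl group, C7 carries a cyano group, and the two groups are drawn trans across the double bond. The diazo unit brings three atoms to the job and the alkene brings two.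

Now read the right-hand side. Two new bonds form: C6-C1 joins the carbon of the diazo unit to the methyl-bearing alkene carbon, and N8-C7 joins the terminal nitrogen to the cyano-bearing alkene carbon. C6-N3 drops to a single bond, and C1-C7 drops to a single bond. The formal charges are gone from the drawn product. Nitrogen stays in the molecule: this step loses no nitrogen gas. The product as drawn is a five-membered ring with two neighbouring nitrogens joined by a double bond. C6 ends up with four bonds to carbon and nitrogen: the ester group, the cyano group, N3 and C1. C1 and C7 each keep one hydrogen and their original group, and the drawn product has three stereocentres, at C6, C7 and C1.

Each number in a solvent rests on single points at the gas-phase geometries, in electronic energy at B3LYP-D3(BJ)/def2-SVP, and is set against the gas phase; the barrier is counted from the complex of the two partners; up to 0.5 kcal/mol counts as about the same. For the step as drawn, the calculation finds a barrier of 26.4 kcal/mol in the gas phase. The ester group and both cyano groups stand unchanged on the two sides of the arrow. With the conductor-like model, acetonitrile lowers the barrier by 1.0 kcal/mol; toluene lowers it by 0.5 kcal/mol: the second counts as about the same as in the gas phase. With SMD, acetonitrile lowers the barrier by 1.3 kcal/mol; toluene lowers it by 0.3 kcal/mol: the second counts as about the same as in the gas phase. Which of the two continuum models is used, the conductor-like one or SMD, moves the barrier by no more than 0.5 kcal/mol for either solvent. Charges are IAO charges. The labelled atoms are C6, N3 and N8 of the diazo unit and C1 and C7 of the alkene; at them C6-C1 and N8-C7 form, C6-N3 and C1-C7 each drop to a single bond, and N3-N8 is drawn double on both sides of the arrow. The labelled atoms bear 0.27 e less charge, whatever its sign, at the transition state than at the reactant end of the path. In every 100 steps computed alike whose labelled atoms bear over 0.10 e less charge, signs aside, at the transition state, acetonitrile in the conductor-like model lowers the barrier in 31, raises it in 33 and leaves it about the same in 36: this step belongs to the 31 with the lower barrier; in SMD acetonitrile lowers this step's barrier.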